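`CC(=O)N[C@H]1C[C@@H:3]2[CH:9]=[CH:4][C@H:2]1[N:8]=[N:1]2`

The acetamido group sits on the ring carbon next to C2. A plain methylene sits next to C3. That much I read straight off the drawing: `CC(=O)N[C@H]1C[C@@H:3]2[CH:9]=[CH:4][C@H:2]1[N:8]=[N:1]2>>CC(=O)N[C@H]1C[CH:3]=[CH:9][CH:4]=[CH:2]1.[N:1]#[N:8]`. The carbon ring has six members. C2 holds N8 and C3 holds N1. N1 and N8 are joined by a double bond, and that azo bridge spans the ring. On the other side, C4-C9 is the alkene bridge. The step drawn here, read from left to right, is a retro-Diels-Alder loss of dinitrogen from the bicyclic adduct of an azine and an alkene. Two bonds break: C3-N1 and N8-C2. I commit to that from the drawing. On the right, C3-C9 rises to a double bond, C2-C4 rises to a double bond and C4-C9 drops to a single bond. N1-N8 is drawn as the triple bond of dinitrogen.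

Next I ask what one would expect from these structures alone. The forecaster reasoned that everything needed would already be in place in the reactant. It expected a single reorganisation through one transition state, and it guessed one stage. The forecaster thought the release of dinitrogen and the new conjugated diene would give a large driving force. It expected an early transition state for that reason. The forecaster argued that the amide-bearing carbon should stabilise partial radical or cationic character at C2 a little better than the methylene would at C3, which is probably mistaken, since the acetamido group is not conjugated with C2 and withdraws electrons inductively. It expected N8-C2 to lead C3-N1. The forecaster reasoned that this loss of dinitrogen should be facile, and it guessed a barrier from that.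

I walk the path now. Barriers are counted from the minimum at the reactant end of the path; unless something else is named they are given in electronic energy, in the gas phase, at B3LYP-D3(BJ)/def2-SVP. The bond orders are of Wiberg's kind, in the IAO basis and the charges are IAO charges.

Where does the transition state lie? The transition state lies at 25% of the stretch of the path in which the bonds change. I look at C3-N1 and N8-C2 at that spot. 25% into the stretch of the path in which the bonds change, the electronic energy at B3LYP-D3(BJ)/def2-SVP in the gas phase stands at 6.5 kcal/mol above the minimum at the reactant end of the path; C3-N1 is 1.80 Å long (bond order 0.61), N8-C2 is 1.83 Å long (0.59).

Do C3-N1 and N8-C2 keep pace there? At the transition state, N8-C2 and C3-N1 are about equally far along. Where does each bond reach its midpoint? N8-C2 is half changed at 33% of the stretch of the path in which the bonds change. C3-N1 is half changed at 35% of that stretch. As to the sequence, the blind forecast that N8-C2 would change before C3-N1 along the path stays open: the calculation does not settle it. For the place of the saddle point: the blind forecast that the transition state would be early holds: judged by how far the bond changes have come at the transition state, 36% on average (under 40% early, over 60% late), the transition state is early; the per cent of the stretch says where it lies on the way, which is another measure. The blind forecast that the path would run in one stage holds: the path runs in one stage.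

Now the height of the climb. The climb comes out as a 10.0 kcal/mol barrier in electronic energy above the minimum at the reactant end of the path at ωB97M-V/def2-TZVP//B3LYP-D3(BJ)/def2-SVP in the gas phase. For the path itself the calculation has a 6.5 kcal/mol barrier in electronic energy above the minimum at the reactant end of the path at B3LYP-D3(BJ)/def2-SVP in the gas phase. The blind forecast of 23.0 kcal/mol for the barrier in electronic energy above the minimum at the reactant end of the path at B3LYP-D3(BJ)/def2-SVP in the gas phase came out 16.5 kcal/mol too high.

I go on along the stretch and look at C3-N1 and N8-C2 once again. 98% into the stretch of the path in which the bonds change, the electronic energy at B3LYP-D3(BJ)/def2-SVP in the gas phase stands at 25.9 kcal/mol below the minimum at the reactant end of the path; C3-N1 is 2.53 Å long (bond order 0.05), N8-C2 is 2.54 Å long (0.05). At 98% of that stretch the path is not yet at its end: the energy there lies 11.1 kcal/mol above the minimum at the product end of the path. The step as drawn has a -37.0 kcal/mol reaction energy in electronic energy between the minima at the two ends of the path at B3LYP-D3(BJ)/def2-SVP in the gas phase.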